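`[N-:5]=[N+:2]=[O:7].COC(OC)[CH:6]=[CH2:9]>>COC(OC)[C@H:6]1[O:7][N:2]=[N:5][CH2:9]1`

`[N-:5]=[N+:2]=[O:7].CC(C)(C)[CH:6]=[CH2:9]>>CC(C)(C)[C@H:6]1[O:7][N:2]=[N:5][CH2:9]1`

One class holds both reactions shown: taken from left to right as drawn, either one is a 1,3-dipolar cycloaddition of nitrous oxide to an alkene.

The single change between the two structures is the group on C6: a dimethoxymethyl group in the dimethoxymethyl member, a tert-butyl group in the tert-butyl member. On the left-hand side of each reaction stand two separate molecules: nitrous oxide, with N2 between N5 and O7, a negative formal charge on N5 and a positive one on N2, and an alkene whose double bond joins C6 to the methylene carbon C9. On the right-hand side stands one molecule, a five-membered ring of C6, O7, N2, N5 and C9. Two bonds are new there, O7-C6 and N5-C9. C6-C9 drops to a single bond, as does O7-N2, and the formal charges on N5 and N2 are gone. The changed group stands directly on C6, an atom whose bonds change, on both sides: on the left-hand side C6 is an alkene carbon, on the right-hand side a ring carbon bonded to O7 and C9. The group's atom bonded to C6 is a carbon in both members; it bears one hydrogen and two methoxy groups in the dimethoxymethyl member and three methyl groups in the tert-butyl member.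

The structures of reactants and products were optimised once, at B3LYP-D3(BJ)/def2-SVP, and both levels use them; two reaction energies within 1.0 kcal/mol of each other are too close to call; otherwise the more negative one is named as the lower; both reaction energies are defined alike: the difference between the separate, relaxed molecules of the two sides, with the left-hand side subtracted; what is compared throughout is the electronic reaction energy in the gas phase. At B3LYP-D3(BJ)/def2-SVP the dimethoxymethyl member shows a reaction energy of -12.0 kcal/mol, the tert-butyl member one of -10.6 kcal/mol, so that the dimethoxymethyl member lies 1.4 kcal/mol lower. The reaction energies at ωB97M-V/def2-TZVP are -15.5 kcal/mol (the dimethoxymethyl member) and -14.7 kcal/mol (the tert-butyl member); neither is named as the lower, since 0.8 kcal/mol is too close to call. The tert-butyl member's reaction energy less the dimethoxymethyl member's equals the energy of an exchange on paper, in which the tert-butyl member's reaction runs forwards and the dimethoxymethyl member's backwards. From B3LYP-D3(BJ)/def2-SVP to ωB97M-V/def2-TZVP, -3.5 kcal/mol is the shift of the dimethoxymethyl member's reaction energy and -4.1 kcal/mol that of the tert-butyl member's: the difference goes from +1.4 kcal/mol to +0.8 kcal/mol, a change of 0.6 kcal/mol. Within the class (245 counted pairs from 216 reactions), the median sizes are 4.7 kcal/mol for the shift of a reaction energy and 0.6 kcal/mol for the change of a difference; in eight pairs out of ten the change stays at 1.0 kcal/mol or less; 179 pairs can be ranked at B3LYP-D3(BJ)/def2-SVP, and at ωB97M-V/def2-TZVP the ranking is unchanged in 163, reversed in none and lost, as too close, in 16; this pair is one of the pairs counted for the class. Given a further pair from this class, no correction is applied: the difference at B3LYP-D3(BJ)/def2-SVP is taken over at ωB97M-V/def2-TZVP, and eight times out of ten that misses by 1.0 kcal/mol or less; the lower member stays the lower in 163 of 179 pairs that can be ranked; for a single reaction energy the median shift is 4.7 kcal/mol: at least twice a difference's 0.6 kcal/mol; the accuracy of either level is not what these counts test. In this pair the difference changes by 0.6 kcal/mol, within the rule's 1.0 kcal/mol; the ranking that can be given at B3LYP-D3(BJ)/def2-SVP, with the dimethoxymethyl member lower, is too close to call at ωB97M-V/def2-TZVP.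

How often such an estimate holds was counted on some computed cases of the class; for further cases it may hold less often.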